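On seeing `FC(F)(F)/[N:5]=[CH:1]/[C:2]1=[C:4]([CH3:6])CCCC1>>FC(F)(F)[NH:5]/[CH:1]=[C:2]1/CCCC[C:4]1=[CH2:6]`, the forecaster thought of one hydrogen moving within one molecule. In the drawing H6 sits on the methyl carbon C6 on the left and on the nitrogen N5 on the right. H6-N5 forms and H6-C6 breaks. Between those two atoms runs a chain: C6 is joined to C4, C4 to C2, C2 to C1 and C1 to N5. The left side draws double bonds between C4 and C2 and between C1 and N5; the right side draws them between C6 and C4 and between C2 and C1. The trifluoromethyl group stays on N5 on both sides. The step drawn here, read from left to right, is a [1,5] sigmatropic shift of hydrogen from a methyl group, cis to the imine carbon and facing the lone pair of nitrogen, to the nitrogen of a 1-azadiene, giving a dienamine.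

How high should such a step be? The forecaster judged that trading an imine for an enamine would cost some stability. It expected the new exocyclic double bond at C4 to cost some as well. It reasoned that the trifluoromethyl group would withdraw electron density and make N5 a poorer hydrogen acceptor than an alkyl-substituted nitrogen. It argued that conjugation of the new enamine lone pair with the diene would partly compensate. The forecaster assumed that nitrogen would accept hydrogen more readily than carbon. It expected a barrier somewhat beneath that of an all-carbon shift, and it thought the trifluoromethyl group would keep that gain from being dramatic. It concluded with one figure for the barrier.

What should the saddle point look like? The forecaster pictured H6 between C6 and N5 with both partial bonds stretched. It reasoned that the carbon-hydrogen bond being broken would be stronger and longer than the nitrogen-hydrogen bond being formed, and that the step would be slightly endothermic. It concluded that H6-C6 would be the longer of the two at the saddle point, and that the transition state would be central.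

What does the calculation say about the height? The level is B3LYP-D3(BJ)/def2-TZVP//B3LYP-D3(BJ)/def2-SVP in the gas phase, the energies are given in free energy (harmonic, 1 M) and a barrier is counted from the minimum at the reactant end of the path, unless something else is named. The two ends of the path come with a reaction energy that comes to 3.9 kcal/mol between the minima at the two ends of the path, in free energy (harmonic, 1 M) at B3LYP-D3(BJ)/def2-TZVP//B3LYP-D3(BJ)/def2-SVP in the gas phase. For the climb itself the calculation gives a barrier that comes to 25.9 kcal/mol above the minimum at the reactant end of the path, in free energy (harmonic, 1 M) at B3LYP-D3(BJ)/def2-TZVP//B3LYP-D3(BJ)/def2-SVP in the gas phase. The blind forecast of 34.0 kcal/mol for the barrier in free energy (harmonic, 1 M) above the minimum at the reactant end of the path at B3LYP-D3(BJ)/def2-TZVP//B3LYP-D3(BJ)/def2-SVP in the gas phase turned out 8.1 kcal/mol too high.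

Where does H6 stand at the top of that climb? The carbon side of the path opens with H6-C6 at 1.10 Å at the reactant end of the path, and the saddle point has H6-C6 at 1.39 Å at the transition state. The forecast of 1.42 Å for H6-C6 turned out 0.03 Å too long, which counts as a hit. On the nitrogen side the path ends with H6-N5 at 1.02 Å at the product end of the path, and the saddle point has H6-N5 at 1.32 Å at the transition state. The forecast of 1.28 Å for H6-N5 turned out 0.04 Å too short, which counts as a hit.

A final question concerns the bonds themselves. By bond order is meant the Wiberg bond order in the IAO basis, by charge the IAO charge, at B3LYP-D3(BJ)/def2-SVP. How far have they come at the saddle point? The two bonds to H6 show an H6-C6 bond order of 0.44 at the transition state and an H6-N5 bond order of 0.43. Along the chain, the computed structure has a C6-C4 bond order of 1.37 beside a C4-C2 bond order of 1.34. The other pair of chain bonds stands at a C2-C1 bond order of 1.42 and a C1-N5 bond order of 1.39. H6-C6 has made 54% of its change in bond order, and H6-N5 has made 49% of its change in bond order. On average the two forming and breaking bonds stand at 52% of their change in bond order. In the calculation, at the transition state, H6-C6 and H6-N5 are about equally far along, with a synchronicity of 0.96 at the transition state. The blind forecast that the transition state would be central holds: the saddle point is central.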